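`[C@@H:3]1([CH2:1]O[C@H]2O[C@H]([C@H]([C@H](O)[C@@H]2O)O)CO)[CH2:6][CH2:2][C@@H:8]([CH2:7][CH2:4]1)[C:5](C)=C`

A: This molecule has an all-carbon ring and a sugar ring, joined through C1 and an ether oxygen: `[C@@H:3]1([CH2:1]O[C@H]2O[C@H]([C@H]([C@H](O)[C@@H]2O)O)CO)[CH2:6][CH2:2][C@@H:8]([CH2:7][CH2:4]1)[C:5](C)=C`.

B: What happens to it in this step?

A: No bond forms or breaks: this is a cyclohexane ring passing out of its chair.

B: The moving ring runs C8-C2-C6-C3-C4-C7, with C8 and C3 facing each other across it. C2, C6, C4 and C7 are plain methylene groups. C8 carries C5, which bears a methyl group and a terminal methylene.

A: C3 carries C1, and C1 leads through the oxygen to a carbon of the sugar ring. That sugar ring holds its own ring oxygen, a hydroxymethyl group and a row of hydroxyl groups. The source of both geometries and energies is the neural network potential OrbMol v2.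

B: The drawing fixes the configuration at C8 and at C3, and it leaves the ring's shape open. Which way do C5 and C1 point at the start, and is that chair the lower of the pair?

A: The chair is the one in which C5 on C8 is equatorial and C1 on C3 is axial. Whether this chair is the lower of the two was not computed.

B: Which shapes does the step link, and how does the puckering go along the path?

A: The two minima are a chair and a twist-boat. The ring's puckering amplitude goes from 0.55 Å in the chair to 0.58 Å in the transition state and to 0.79 Å in the twist-boat.

B: And how tall is the barrier between them?

A: The measure is gas-phase electronic energy, from the starting minimum, if nothing else is said. The path crosses a saddle point 9.1 kcal/mol above the start in electronic energy and carries a barrier of 9.3 kcal/mol in free energy at 298 K, low modes after Grimme. The path was traced from a single initial conformer.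

B: Where does the step finish?

A: The step ends 4.1 kcal/mol above its start in electronic energy. In free energy at 298 K, end minus start is 3.7 kcal/mol. The twist-boat faces a barrier of 5.0 kcal/mol in electronic energy for the way back.

B: The potential was fitted to ωB97M-V/def2-TZVPD.

A: And what of the opposite chair?

B: The step stops short of the other chair, which was not calculated.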